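`CC(C)(C)[C:2]1=[C:6](C#N)[C@@H:4]2O[C@H:8]1[CH:9]=[CH:1]2>>CC(C)(C)[C:2]#[C:6]C#N.o1[cH:4][cH:1][cH:9][cH:8]1`

`COc1ccccc1[C:2]1=[C:6](C#N)[C@H:4]2O[C@@H:8]1[CH:9]=[CH:1]2>>COc1ccccc1[C:2]#[C:6]C#N.o1[cH:4][cH:1][cH:9][cH:8]1`

One class holds both reactions shown: taken from left to right as drawn, either one is a retro-Diels-Alder loss of an alkyne from a 7-oxanorbornadiene to a furan.

What stays the same: the tert-butyl member and the 2-methoxyphenyl member share one reacting skeleton with one set of labels. On the left-hand side of each stands a single bicyclic molecule. Its bridgeheads, C4 and C8, are linked by the bridging oxygen and by two carbon bridges. One bridge is C1 and C9, doubly bonded to each other; the other is C2 and C6, also doubly bonded, with the cyano group on C6.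

On the right-hand side of each stand two molecules. One is furan, the same molecule in both reactions, made up of the bridging oxygen with C4, C1, C9 and C8. The other is an alkyne that holds C2, C6 and the cyano group.

Gone on the right-hand side are C4-C6 and C8-C2: these two bonds break. C2-C6 becomes a triple bond. C4-C1 and C9-C8 each rise to a double bond, and C1-C9 drops to a single bond.

The changed group sits on C2: tert-butyl in one member, 2-methoxyphenyl in the other. On the left-hand side it stands directly on an atom whose bonds change, the C2 end of C8-C2. On the right-hand side it is still on C2, now the alkyne carbon that does not carry the cyano group, and the furan holds no part of it. In the 2-methoxyphenyl member a ring carbon is bonded to C2, and the methoxy group stands one carbon along that ring.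

Both reaction energies are defined alike: the difference between the separate, relaxed molecules of the two sides, with the left-hand side subtracted; neither the level nor the medium changes: each number is a reaction energy at B3LYP-D3(BJ)/def2-SVP in the gas phase; two reaction energies within 1.0 kcal/mol of each other are too close to call; otherwise the more negative one is named as the lower; the same structures, optimised at B3LYP-D3(BJ)/def2-SVP, are used for both kinds of energy, and the harmonic frequencies come from that level; free energy is meant at 298.15 K, with each molecule as an ideal gas at 1 atm; where one molecule becomes two, vibration is traded for the free motion of a further molecule, and the entropy so gained puts the reaction energy in free energy below the electronic one.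

In electronic energy the reaction energy of the tert-butyl member is 11.4 kcal/mol and that of the 2-methoxyphenyl member 13.8 kcal/mol; the difference comes to 2.4 kcal/mol, and the lower value belongs to the tert-butyl member.

For the reaction energy in free energy the calculation returns -4.4 kcal/mol for the tert-butyl member and -2.8 kcal/mol for the 2-methoxyphenyl member, so that the tert-butyl member lies 1.6 kcal/mol lower.

The difference, the 2-methoxyphenyl member's reaction energy less the tert-butyl member's, is what a formal exchange would cost or give: the 2-methoxyphenyl member's reaction forwards together with the tert-butyl member's backwards.

As the kind of energy changes, the tert-butyl member's reaction energy shifts by -15.8 kcal/mol, the 2-methoxyphenyl member's by -16.6 kcal/mol; that takes the difference from +2.4 kcal/mol to +1.6 kcal/mol: a change of 0.8 kcal/mol.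

Within the class (202 counted pairs from 157 reactions), a pair's difference changes by a median of 0.3 kcal/mol, against 15.3 kcal/mol for a reaction energy alone, both as sizes; in eight pairs out of ten the change is 1.3 kcal/mol or less; for the 108 pairs that can be ranked in electronic energy, the ranking in free energy is the same in 94, reversed in none and too close to call in 14; this pair was itself counted.

On a further pair from this class, carry the difference in electronic energy over unchanged; eight times out of ten the difference in free energy lies within 1.3 kcal/mol of that; the lower member stays the lower in 94 of 108 pairs that can be ranked; the 0.3 kcal/mol of a difference compares with 15.3 kcal/mol for a reaction energy on its own: at least double; what is measured is the change of the kind of energy, not the error of the harmonic treatment.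

The rule, applied to this pair, misses by 0.8 kcal/mol, within the 1.3 kcal/mol allowed; and the tert-butyl member keeps the lower reaction energy from electronic energy to free energy.

How often such an estimate holds was counted on some computed cases of the class; for further cases it may hold less often.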